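The reactant `[H]/[N:9]=[C:6](\CO)[O:5][CH3:8]` carries three groups on its central carbon C6: the imine nitrogen N9, which bears one hydrogen, the ether oxygen O5 with its methyl carbon C8, and a hydroxymethyl group that takes no part in the bond changes. The product `OC[C:6](=[O:5])[NH:9][CH3:8]` keeps the same skeleton around C6, but the methyl group now stands on nitrogen. Setting the two drawings side by side, C8-O5 breaks and C8-N9 forms. In the same comparison N9-C6 drops to a single bond and C6-O5 rises to a double bond. Both O5 and N9 are attached to C6, so the reacting atoms C8, O5, C6 and N9 close a ring of four atoms at the saddle point.

What would one anticipate from these drawings alone? The forecaster pictured the methyl carbon bound weakly to both heteroatoms, much as in a displacement at a saturated carbon. It reasoned that such a displacement would want the entering and leaving atoms on opposite sides of the carbon, whereas attachment to one common carbon would force them to a small angle. The forecaster concluded that overlap should therefore be poor and the barrier very high. It thought that the hydroxymethyl group would offer no help, and that the stability of the product side would not be felt much in so constrained a geometry. For the geometry, the forecaster expected both partial bonds to the methyl carbon to be long and alike in length. It argued that the breaking bond would have to stretch a good deal before the new bond reached comparable strength, so that the breaking should be the further advanced of the two.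

The geometry comes first. For reference, the calculation gives a C8-O5 distance of 1.42 Å in the reactant as the data set optimised it, and a C8-N9 distance of 1.44 Å in the product as the data set optimised it. The saddle point shows lengths of 2.03 Å for C8-O5 and 2.12 Å for C8-N9 at the transition state. On the breaking bond: the forecast of 1.95 Å for C8-O5 is 0.08 Å shorter than the calculated value and counts as a hit. On the forming bond: the forecast of 2.05 Å for C8-N9 is 0.07 Å shorter than the calculated value and counts as a hit.

Distances alone do not say how much bonding is present, and for that a definition is needed: by bond order is meant the Wiberg bond order in the IAO basis, by charge the IAO charge, at B3LYP-D3(BJ)/def2-SVP on the data set's geometries. The calculation gives a bond order of 0.42 for C8-O5 at the transition state and a bond order of 0.44 for C8-N9. Expressed as shares of each bond's change: C8-O5 stands at 56% of its change in bond order, and C8-N9 stands at 43% of its change in bond order. On the two changing bonds: the blind forecast that C8-O5 would be further along than C8-N9 at the transition state stays open: the calculation does not settle it. The backbone of the ring responds as well, with a bond order of 1.57 for N9-C6 at the transition state and a bond order of 1.36 for C6-O5. As to where the saddle point stands between the two sides, on average the two forming and breaking bonds stand at 49% of their change in bond order, and this is a central transition state.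

Which atoms carry the charge in this four-membered arrangement? For the oxygen the calculation gives -0.34 e on O5 in the reactant as the data set optimised it and -0.47 e on O5 at the transition state. For the methyl carbon it gives -0.18 e on C8 in the reactant as the data set optimised it and -0.21 e on C8 at the transition state.

The remaining question is how high the step lies, and a convention has to be fixed for that: energies are given in electronic energy with zero-point energy at ωB97X-D3/def2-TZVP in the gas phase, unless something else is named, and a barrier is counted from the reactant as the data set optimised it. The energies at ωB97X-D3/def2-TZVP are those of the data set of Grambow, Pattanaik and Green; the set checked that the motion of the imaginary mode fits the bonds that change and reports no path followed down from the saddle point; bond orders, charges and any energy named at B3LYP-D3(BJ)/def2-SVP are ours, on the data set's geometries. The data set lists this step in the opposite direction: the side told here as the reactant is the one that it lists as the product, and the barrier told here is counted from the data set's own energies of the saddle point and of that side. The calculation gives a barrier of 57.3 kcal/mol in electronic energy with zero-point energy at ωB97X-D3/def2-TZVP in the gas phase (above the reactant as the data set optimised it). On the height of the barrier: the blind forecast of 60.0 kcal/mol for the barrier in electronic energy with zero-point energy at ωB97X-D3/def2-TZVP in the gas phase (above the reactant as the data set optimised it) lies 2.7 kcal/mol over the calculated value. For the two sides the calculation gives a -19.0 kcal/mol reaction energy in electronic energy with zero-point energy at ωB97X-D3/def2-TZVP in the gas phase (between the two sides as the data set optimised them). The way back, from nitrogen to oxygen, has a reverse barrier of 76.3 kcal/mol in electronic energy with zero-point energy at ωB97X-D3/def2-TZVP in the gas phase (above the product as the data set optimised it).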